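On seeing `C[C@@H]1C[C@@H]([C@@H](CC2CC(=O)N(CC(N)=O)C(=O)C2)[OH:4])C(=O)[C@@H](C)C1.CN(C)c1cc[n+:1]([C:9](C)=O)cc1.CC(C)C(=O)[O-:2]>>C[C@@H]1C[C@@H]([C@@H](CC2CC(=O)N(CC(N)=O)C(=O)C2)[O:4][C:9](C)=O)C(=O)[C@@H](C)C1.CC(C)C(=O)[OH:2].CN(C)c1cc[n:1]cc1`, the forecaster thought of one concerted event. It reasoned that O4 would attack C9 and the isobutyrate would take H4 onto O2 as N1 left. The forecaster pictured a tetrahedral arrangement at C9 near the top of the climb and no stable intermediate. The forecaster was given the drawings, the changing bonds, the method and the questions, and no number.

What do the drawn structures hold? As drawn, the step is an acyl transfer from an acyl pyridinium ion to an alcohol, with a carboxylate taking the proton. The substrate bears O4 on a carbon that is bonded to a six-membered ketone ring and, through one methylene group, to a second six-membered ring with a nitrogen between two carbonyl groups. The acetyl dimethylaminopyridinium has C9 bonded to N1, which bears the formal positive charge. The isobutyrate bears the negative charge on O2. In the products C9 is bonded to O4 in an acetate ester, the former H4 is bonded to O2 in isobutyric acid, and N1 is the neutral ring nitrogen of dimethylaminopyridine.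

How high should the climb be? The forecaster expected the reactants to lie as a tight ion pair, with the carboxylate against the acylpyridinium and the alcohol proton pointing at O2. It reasoned that this electrostatic stabilisation would be partly given up as the charge was neutralised. The forecaster argued that proton transfer would make O4 alkoxide-like and very nucleophilic, and that this would offset much of the cost. The dimethylamino group was thought to make the acylpyridinium less electrophilic and a slightly poorer leaving group. The branched secondary alcohol should add some hindrance at O4. The forecaster concluded with one figure for the barrier and expected a strongly exothermic step.

What lengths should the transition state show? The forecaster reasoned that an exothermic step should not have a late transition state, but that the carbon would have to pyramidalise substantially. It expected C9-N1 to be stretched as the carbonyl accepted the incoming oxygen. The forecaster expected O4-C9 to be still well above its final length.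

What does the calculation say about the height? OrbMol v2 (a neural network potential) supplied both geometries and energies. The potential imitates ωB97M-V/def2-TZVPD. A small network taught on like steps at the potential's target DFT level adjusted the electronic energies and left the geometries unchanged. Counting starts at the minimum at the start of the path, in gas-phase electronic energy; at the reactant end the molecules lie together as a single complex. The step as a whole comes with a -5.1 kcal/mol reaction energy, from one end of the path to the other, where the products lie together as one complex. The climb comes out as an activation barrier of 13.5 kcal/mol. The blind forecast of 11.0 kcal/mol for the barrier proved 2.5 kcal/mol too low. The barrier is counted from a single conformer and arrangement of the partners, and a lower one may exist.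

Where does the proton stand? The computed geometries have O4-H4 measuring 1.00 Å at the reactant end of the path and O4-H4 at 1.42 Å at the transition state. For the bond to O2 they have H4-O2 of length 1.06 Å at the saddle point and H4-O2 at 0.98 Å at the product end of the path. The bond orders are Wiberg values, from GFN2-xTB. At the proton, the calculation returns O4-H4 with a bond order of 0.19 in the transition structure and H4-O2 with a bond order of 0.63.

How far apart are C9 and N1? The optimised structures have a C9-N1 separation of 1.46 Å at the path's reactant end and C9-N1 at 1.57 Å in the transition state. The forecast of 1.70 Å for C9-N1 was 0.13 Å too long. Alongside that length stands C9-N1 with a bond order of 0.76.

And the incoming oxygen? On the other side of the acyl carbon stands O4-C9 with a bond order of 0.48. The ester link shows O4-C9 measuring 1.36 Å at the end of the path and O4-C9 at 1.77 Å in the transition structure. The guess of 1.80 Å for O4-C9 ended up 0.03 Å too long. Electronic energies hold no zero-point energy, while a hydrogen moves in this step. The drawing leaves out a hydrogen bond from a hydrogen on nitrogen that stays on its atom to an oxygen (two bonds from O2), present at all three points. The path ends with the pyridine off the carbon, and a shallow adduct in between cannot be ruled out at the reference level.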